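Start with the reactant as drawn, `C#[C:1][O:5][NH:4][CH:3]=[CH2:9]`. C1 is one end of a terminal alkyne and is bonded to O5. O5 is bonded to N4, which carries a hydrogen. N4 is bonded to C3, and C3 is joined by a double bond to the methylene end C9. In the product, `C#[C:1][CH2:9]/[CH:3]=[NH+:4]\[O-:5]`, the alkynyl group sits on C9, O5 has a formal negative charge and N4 a formal positive one.

Which bonds have to change? C9-C1 forms and O5-C1 breaks. C3-C9 drops to a single bond, and N4-C3 rises to a double bond. The reacting atoms C1, O5, N4, C3 and C9 form a ring of five at the transition state.

What would one expect from these structures alone? The forecaster reasoned that a shift across so small a ring could not exchange its bonds evenly. It reasoned that the sp carbon could carry carbanion-like character while oxygen and nitrogen settled into the charge-separated unit of the product. The forecaster therefore expected the bond from carbon to oxygen to stretch first, and it expected the new bond between the carbons to close only beyond the saddle. The forecaster thought that cleavage with so little compensation should be costly, and it guessed the height of the barrier accordingly. The forecaster pictured a transition state of central position, and it expected a path in two stages across the single saddle.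

Now the path itself, and two conventions come with it. On energies, barriers are counted from the minimum at the reactant end of the path; unless something else is named they are given in electronic energy, in the gas phase, at B3LYP-D3(BJ)/def2-SVP. On the electronic quantities, the charges are IAO charges and the bond orders are of Wiberg's kind, in the IAO basis.

Where do the two carbons and the oxygen stand at the start of the stretch? Look at the distance from C9 to C1 and at the bond that holds C1 on O5: 3% into the stretch of the path in which the bonds change, the electronic energy at B3LYP-D3(BJ)/def2-SVP in the gas phase stands at 18.6 kcal/mol above the minimum at the reactant end of the path; C9-C1 is 2.29 Å long (bond order 0.11), O5-C1 is 1.33 Å long (1.12).

How high is the top? The path passes over a barrier of 32.4 kcal/mol in electronic energy above the minimum at the reactant end of the path at B3LYP-D3(BJ)/def2-SVP in the gas phase. Single-point energies on the same geometries give a barrier of 37.8 kcal/mol in electronic energy above the minimum at the reactant end of the path at ωB97M-V/def2-TZVP//B3LYP-D3(BJ)/def2-SVP in the gas phase. On the height, the blind forecast of 30.0 kcal/mol for the barrier in electronic energy above the minimum at the reactant end of the path at B3LYP-D3(BJ)/def2-SVP in the gas phase came out 2.4 kcal/mol too low.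

Where does that top lie along the bond changes? In the calculation, the transition state comes at 33% of the stretch of the path in which the bonds change. The blind forecast that the transition state would be central does not hold: judged by how far the bond changes have come, the transition state is early.

Which of the two bonds moves at which place? For the new bond, C9-C1 is half changed at 33% of the stretch of the path in which the bonds change. For the old one, O5-C1 is half changed at 59% of that stretch. Concerning the sequence, the blind forecast that O5-C1 would change before C9-C1 along the path does not hold: along the path C9-C1 changes before O5-C1.

What is left to do beyond the saddle? The thing to watch now is the tie between C1 and O5, with the link to C9 beside it: 74% into the stretch of the path in which the bonds change, the electronic energy at B3LYP-D3(BJ)/def2-SVP in the gas phase stands at 15.7 kcal/mol above the minimum at the reactant end of the path; C9-C1 is 1.51 Å long (bond order 0.98), O5-C1 is 1.84 Å long (0.31).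

One question remains, the number of phases in all this. As to the shape of the path, the blind forecast that the path would run in two stages does not hold: the path has a single stage.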